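Start with what the drawing gives you, the groups on and next to the reacting atoms: `O=[CH:4][CH:5](O)[C-:8]=[NH2+:6]>>O=[CH:4]/[C:8]([NH2:6])=[CH:5]/O`.

In this step, as in every member of its class, a carbon-carbon bond forms, a carbon-carbon bond breaks, a carbon-carbon single bond becomes a double bond and a carbon-nitrogen double bond becomes a single bond; the members are steps that start from one molecule, all from a public data set and recomputed here. The sorting looks at the changing bonds and at which of them share an atom, at nothing beyond in the molecule; the members hold up to 10 non-hydrogen atoms.

What is C4? It is an aldehyde carbon, with a double bond to oxygen, one hydrogen and a single bond to C5. What sits on C5? A hydroxyl group and a hydrogen, and C5 links C4 to C8. Now look at C8. It bears a formal negative charge and has two neighbours, C5 and N6, with no hydrogen of its own. Its double bond runs to N6, which bears a formal positive charge and two hydrogens. Which bonds change, then? C8-C4 forms and C5-C4 breaks: the aldehyde group exchanges C5 as its partner for C8. C8-N6 drops to a single bond, and C8-C5 rises to a double bond. At the saddle point, C4, C5 and C8 form a three-membered ring, with N6 outside it. And what is new in the product? It is an enol: C8 now bears an amino group, built on N6, and the aldehyde carbon C4, and both formal charges are gone.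

Counted from the minimum at the reactant end of the path: electronic energies, gas phase, geometries from B3LYP-D3(BJ)/def2-SVP throughout. From M06-2X/def2-TZVP to ωB97M-V/def2-TZVP this step's barrier goes from 20.3 kcal/mol to 22.7 kcal/mol: by +2.4 kcal/mol. The 137 steps of its class computed alike show +2.1 kcal/mol in the median for that change, eight of ten between +1.2 kcal/mol and +2.8 kcal/mol: this step lies inside that span. What carries over to a next step computed alike is the barrier at M06-2X/def2-TZVP plus the class's median, with an allowance of 0.9 kcal/mol, as an estimate of the barrier at ωB97M-V/def2-TZVP: eight of ten or more of the counted steps lay inside. With nothing added this step's barriers at M06-2X/def2-TZVP and at ωB97M-V/def2-TZVP lie 2.4 kcal/mol apart; the sum with the median, 22.4 kcal/mol, is 0.3 kcal/mol off, within the allowance. The 137 steps counted include this step.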